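In the drawn reaction, `COC(=O)C[C:5]#[N+:9][S-:1].c1cc([C:4]#[CH:7])co1>>COC(=O)C[c:5]1[n:9][s:1][cH:7][c:4]1-c1ccoc1`, C5 carries a methylene link to a methyl ester group and is triple-bonded to N9. The chain runs on from N9 to S1, with a formal positive charge on N9 and a formal negative charge on S1. On the other side, C4 carries a furan ring and shares a triple bond with C7, which bears a hydrogen. As drawn, from left to right, this step is a 1,3-dipolar cycloaddition of a nitrile sulfide to an alkyne. Partner A is `COC(=O)C[C:5]#[N+:9][S-:1]`, which bears S1, C5 and N9, and partner B is `[CH:7]#[C:4]c1ccoc1`, which bears C4 and C7. The drawing shows two new bonds, C5-C4 and S1-C7. The drawn product has a five-membered ring.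

From the structures, the forecaster reasoned that joining two molecules would cost entropy. It expected the barrier in free energy to sit well above the bare electronic one. The forecaster also expected the two new bonds to be out of step at the transition state. It reasoned that the carbon end of partner A would be the better match for the ring-bearing C4. The forecaster thought that the large, diffuse sulfur would lag. It concluded that C5-C4 would be further along than S1-C7. The forecaster guessed a length for each contact on those grounds.

The optimised saddle point has lengths of 2.35 Å for C5-C4 and 2.63 Å for S1-C7 at the transition state. The forecast of 2.20 Å for C5-C4 came out 0.15 Å too short, which counts as a hit. The forecast of 2.55 Å for S1-C7 came out 0.08 Å too short, which counts as a hit. The finished ring has C5-C4 measuring 1.45 Å at the product end of the path and S1-C7 measuring 1.72 Å.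

How far has each bond come at that point? Here by bond order is meant the Wiberg bond order in the IAO basis, by charge the IAO charge, at B3LYP-D3(BJ)/def2-SVP. The two new contacts show a bond order of 0.22 for C5-C4 at the transition state and a bond order of 0.27 for S1-C7, and the multiple bonds of the partners show a bond order of 2.22 for C5-N9 and a bond order of 2.55 for C4-C7. C5-C4 has made 18% of its change in bond order, and S1-C7 has made 22% of its change in bond order. On the balance between the two contacts, the blind forecast that C5-C4 would be further along than S1-C7 at the transition state does not hold: S1-C7 and C5-C4 are about equally far along at the transition state. The two forming bonds have made 20% of their change in bond order on average at the transition state, and the saddle point is early. Along the path the bonds change in one stage.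

Which partner gives electrons? Partner A has given up 0.07 e of charge at the transition state, and partner B has taken up 0.07 e of charge at the transition state. The sulfur end of the chain shows a charge of -0.13 e on S1 at the reactant end of the path and a charge of 0.04 e on S1 at the transition state. On the frontier orbitals, the gap from the HOMO of partner B to the LUMO of partner A at B3LYP-D3(BJ)/def2-SVP, 5.8 eV, is larger than the gap from the HOMO of partner A to the LUMO of partner B at B3LYP-D3(BJ)/def2-SVP, 5.3 eV.

Energies come next, and what follows is free energy (harmonic, 1 M) at ωB97M-V/def2-TZVP on geometries from B3LYP-D3(BJ)/def2-SVP in the gas phase wherever nothing else is named, with each barrier counted from the separated molecules. What does it cost to bend each partner into shape? The electronic distortion energy of partner A at B3LYP-D3(BJ)/def2-SVP in the gas phase, 13.7 kcal/mol, is larger than that of partner B, 9.2 kcal/mol. Against that cost stands the attraction between the bent partners: the 13.7 kcal/mol of electronic energy to distort partner A, the 9.2 kcal/mol of electronic energy to distort partner B and the electronic interaction energy of -18.3 kcal/mol between them add up to the barrier of 4.6 kcal/mol in electronic energy above the separated molecules at B3LYP-D3(BJ)/def2-SVP in the gas phase.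

How high is the step as a whole? The calculation arrives at a barrier of 22.0 kcal/mol in free energy (harmonic, 1 M) above the separated molecules at ωB97M-V/def2-TZVP//B3LYP-D3(BJ)/def2-SVP in the gas phase. The blind forecast of 26.0 kcal/mol for the barrier in free energy (harmonic, 1 M) above the separated molecules at ωB97M-V/def2-TZVP//B3LYP-D3(BJ)/def2-SVP in the gas phase came out 4.0 kcal/mol too high. Where does the step end? The isolated ring product and the two starting molecules are separated by a reaction energy of -72.0 kcal/mol in free energy (harmonic, 1 M) between the separate, relaxed molecules of the two sides at ωB97M-V/def2-TZVP//B3LYP-D3(BJ)/def2-SVP in the gas phase.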